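In `CC[c:5]1o[cH:2][cH:6][cH:4]1.C/[N:7]=[CH:1]/C1CC1>>CC[C@:5]12O[C@H:2]([CH:6]=[CH:4]1)[C@H:1](C1CC1)[N:7]2C`, an ethyl group sits on C5 of the furan, next to the ring oxygen, while C2 on the far side of that oxygen carries only hydrogen. On the imine, C1 bears a cyclopropyl group and N7 bears a methyl group. The two bonds that form are C2-C1 and C5-N7. C6-C4 rises to a double bond, and C1-N7 drops to a single bond.

The step drawn here, read from left to right, is a hetero-Diels-Alder reaction of a diene with a heterodienophile.

The forecaster reasoned that the furan would be a reluctant diene, since its ring stabilization would have to be surrendered. It judged that the imine would be an unactivated partner. It reasoned that the methyl and cyclopropyl groups would lend no polar push. The forecaster expected a poor orbital match, and it reasoned that the barrier would suffer from that.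

For the overall energy, the forecaster pictured two new sigma bonds replacing the imine pi bond and the furan ring system. It reasoned that an imine would gain less than an alkene, since its carbon-nitrogen pi bond would be strong and its new sigma bond weak. It thought that the bicyclic frame would also cost some energy. It concluded that the product would lie slightly below the separated molecules.

For the numbers that follow, unless the sentence names something else, read every energy as electronic energy at ωB97M-V/def2-TZVP on geometries from B3LYP-D3(BJ)/def2-SVP in the gas phase and every barrier as measured from the separated molecules. The calculation gives a barrier of 31.9 kcal/mol at ωB97M-V/def2-TZVP//B3LYP-D3(BJ)/def2-SVP in the gas phase, in electronic energy, above the separated molecules. The blind forecast of 28.0 kcal/mol for the barrier in electronic energy above the separated molecules at ωB97M-V/def2-TZVP//B3LYP-D3(BJ)/def2-SVP in the gas phase was 3.9 kcal/mol too low.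

That figure is the bare one, and other kinds of energy sit beside it. The first correction brings a barrier of 33.2 kcal/mol at ωB97M-V/def2-TZVP//B3LYP-D3(BJ)/def2-SVP in the gas phase, in electronic energy with zero-point energy, above the separated molecules. Then comes a barrier of 32.4 kcal/mol at ωB97M-V/def2-TZVP//B3LYP-D3(BJ)/def2-SVP in the gas phase, in enthalpy, above the separated molecules. Next in the calculation stands a barrier of 46.9 kcal/mol at ωB97M-V/def2-TZVP//B3LYP-D3(BJ)/def2-SVP in the gas phase, in free energy (harmonic, 1 atm), above the separated molecules.

The treatment of low modes after Grimme gives each vibration an entropy between that of a harmonic oscillator and that of a free rotor, closer to the rotor the softer the vibration, while zero-point energy and enthalpy stay harmonic. That treatment yields a barrier of 47.4 kcal/mol at ωB97M-V/def2-TZVP//B3LYP-D3(BJ)/def2-SVP in the gas phase, in free energy (low modes after Grimme, 1 atm), above the separated molecules. Switching the standard state gives a barrier of 45.0 kcal/mol at ωB97M-V/def2-TZVP//B3LYP-D3(BJ)/def2-SVP in the gas phase, in free energy (harmonic, 1 M), above the separated molecules, and the low-mode version gives a barrier of 45.5 kcal/mol at ωB97M-V/def2-TZVP//B3LYP-D3(BJ)/def2-SVP in the gas phase, in free energy (low modes after Grimme, 1 M), above the separated molecules.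

Now the starting point of the count. The two partners can also be taken as already paired up. That zero carries a barrier of 37.2 kcal/mol at ωB97M-V/def2-TZVP//B3LYP-D3(BJ)/def2-SVP in the gas phase, in electronic energy, above the complex of the two partners. On the same zero, the climb stands at a barrier of 42.2 kcal/mol at ωB97M-V/def2-TZVP//B3LYP-D3(BJ)/def2-SVP in the gas phase, in free energy (harmonic, 1 atm), above the complex of the two partners.

Now for where the step leads. The step ends with a -0.8 kcal/mol reaction energy at ωB97M-V/def2-TZVP//B3LYP-D3(BJ)/def2-SVP in the gas phase, in electronic energy, between the separate, relaxed molecules of the two sides. The blind forecast of -5.0 kcal/mol for the reaction energy in electronic energy between the separate, relaxed molecules of the two sides at ωB97M-V/def2-TZVP//B3LYP-D3(BJ)/def2-SVP in the gas phase was 4.2 kcal/mol too low. Its path carries a 3.9 kcal/mol reaction energy at ωB97M-V/def2-TZVP//B3LYP-D3(BJ)/def2-SVP in the gas phase, in electronic energy, between the minima at the two ends of the path. The same path also carries a 10.4 kcal/mol reaction energy at B3LYP-D3(BJ)/def2-SVP in the gas phase, in electronic energy, between the minima at the two ends of the path.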